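Take the step as drawn, `C1C[N+:9]([O-:7])=[CH:6]C1.C1C[C:4](=[O:2])C1>>C1C[N:9]2[O:7][C:4]3(CCC3)[O:2][C@@H:6]2C1`, and read off what sits on the atoms that react: C6 carries one hydrogen and a ring methylene, N9 carries O7 and a ring methylene, and C4 carries O2 and two ring methylenes. The step drawn here, read from left to right, is a 1,3-dipolar cycloaddition of a nitrone to a carbonyl group. What are the two molecules on the left? The one holding N9 is a cyclic nitrone, `[O-:7][N+:9]1=[CH:6]CCC1`: a ring of five atoms, made up of N9, C6 and three methylene carbons, with a double bond C6-N9, a formal positive charge on N9 and a formal negative charge on O7. The other is cyclobutanone, `[O:2]=[C:4]1CCC1`, a ring of four atoms with C4 as its carbonyl carbon, double-bonded to O2. And on the right? You have one molecule, `C1C[C@H:6]2[O:2][C:4]3(CCC3)[O:7][N:9]2C1`, which holds the atoms of both. Which bonds are new? C6-O2 forms and O7-C4 forms, and these close a ring of five atoms: C6, O2, C4, O7 and N9. What has gone? C6-N9 drops to a single bond, O2-C4 drops to a single bond, and the formal charges on N9 and O7 are gone. What do you find at the two carbons on the right? C6 is a stereocentre as drawn, bearing N9, O2, one hydrogen and a ring methylene, and C4 is a spiro atom, bearing O2, O7 and two methylenes of the ring of four. Both levels are run on one set of geometries, from B3LYP-D3(BJ)/def2-SVP; the energies are electronic, in the gas phase; each reaction energy is taken between the separate, relaxed molecules of the two sides. This step's reaction energy is -10.2 kcal/mol at B3LYP/def2-SVP and -16.1 kcal/mol at B3LYP-D3(BJ)/def2-SVP; that is a shift of -5.9 kcal/mol. Over 36 counted steps of this class, the shift has its median at -6.6 kcal/mol; -7.4 kcal/mol to -5.2 kcal/mol holds eight of ten; this step, one of those counted, lies inside that span. For a further step of this class, take 6.6 kcal/mol off its reaction energy at B3LYP/def2-SVP to estimate the one at B3LYP-D3(BJ)/def2-SVP, give or take 1.4 kcal/mol (how far that span reaches from its median); such a margin covers the move from one level to the other and says nothing of the error left at the second. Applied to this step, the rule turns -10.2 kcal/mol into -16.8 kcal/mol (less 6.6 kcal/mol), against -16.1 kcal/mol at B3LYP-D3(BJ)/def2-SVP; the two values lie 0.7 kcal/mol apart, inside the margin.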